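`C[C:9]1=[CH:4]CCCC1=O.FC(F)(F)[C:7](=[O:8])[O:10][OH:2]>>C[C@@:9]12C(=O)CCC[C@@H:4]1[O:2]2.FC(F)(F)[C:7]([OH:8])=[O:10]`

`COC(=O)[C:9]1=[CH:4]CCCC1=O.FC(F)(F)[C:7](=[O:8])[O:10][OH:2]>>COC(=O)[C@:9]12C(=O)CCC[C@H:4]1[O:2]2.FC(F)(F)[C:7]([OH:8])=[O:10]`

Each of the two reactions drawn here, read from left to right, is an epoxidation of an alkene by a peracid (the Prilezhaev reaction).

One group separates the two drawings: the methyl member carries a methyl group on C9, and the methoxycarbonyl member carries an ester group on that atom, a carbonyl carbon bearing a methoxy oxygen. Everything else is shared. The alkene partner in each is a six-membered ring ketone, with the ring double bond right next to the ketone carbon. C9 and C4 are the two ends of that double bond. C9 is bonded to the ketone carbon and holds the changed group, while C4 carries one hydrogen and a ring methylene. The oxidant in both is trifluoroperacetic acid. Its carbon C7 bears a trifluoromethyl group, the carbonyl oxygen O8 and the oxygen O10; O10 is bonded to O2, and O2 carries H2.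

Three bonds form: C9-O2, C4-O2 and H2-O8. Two break: O2-H2 and O2-O10. C9-C4 drops to a single bond, C7-O8 drops to a single bond, and O10-C7 rises to a double bond. The changed group therefore sits directly on a reacting atom, one that gains a bond to O2. One product is an epoxide, a three-membered ring of two carbons and one oxygen, fused to the six-membered ketone ring. The other is trifluoroacetic acid.

The two barriers have one kind of zero: the separated molecules; which barrier is the lower is said only for gaps over 1.0 kcal/mol; all barriers here are electronic energies in the gas phase; each structure is the one optimised at B3LYP-D3(BJ)/def2-SVP, whatever the level of its energy.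

At B3LYP-D3(BJ)/def2-SVP the calculation gives 6.4 kcal/mol for the methyl member and 8.6 kcal/mol for the methoxycarbonyl member; between the two lies a gap of 2.2 kcal/mol, the methyl member being the lower.

The barriers at B3LYP-D3(BJ)/def2-TZVP are 8.5 kcal/mol for the methyl member and 11.1 kcal/mol for the methoxycarbonyl member; the gap is 2.6 kcal/mol, and the lower barrier is the methyl member's.

From B3LYP-D3(BJ)/def2-SVP to B3LYP-D3(BJ)/def2-TZVP the methyl member's barrier moves by +2.1 kcal/mol and the methoxycarbonyl member's by +2.5 kcal/mol; the methoxycarbonyl member's barrier less the methyl member's makes a gap of +2.2 kcal/mol before the change and of +2.6 kcal/mol after, a move of 0.4 kcal/mol.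

Over 551 counted pairs, made of 404 reactions of this class, a barrier's move has a median size of 1.8 kcal/mol, a gap's move one of 0.5 kcal/mol, and eight of ten gaps move by no more than 1.0 kcal/mol; where the gap is called at B3LYP-D3(BJ)/def2-SVP, in 390 pairs, the order holds at B3LYP-D3(BJ)/def2-TZVP in 355, turns in none and is too close to call in 35; this pair is one of those counted.

Where a further pair of the class comes in, the gap at B3LYP-D3(BJ)/def2-TZVP is estimated as the gap at B3LYP-D3(BJ)/def2-SVP, plus or minus 1.0 kcal/mol in eight cases of ten; a barrier by itself moves by 1.8 kcal/mol in the median, at least twice as far as a gap (0.5 kcal/mol); none of these numbers says how accurate either level is.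

For this pair the gap's move is 0.4 kcal/mol: within the 1.0 kcal/mol of eight in ten; the methyl member has the lower barrier at B3LYP-D3(BJ)/def2-SVP and at B3LYP-D3(BJ)/def2-TZVP alike: the order holds.

How often such an estimate holds was counted on some computed cases of the class; for further cases it may hold less often.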